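In `O=[S@:5](C(F)(F)F)[O:9][CH2:1][C:4](Cl)=[CH2:3]>>O=[S:5](C(F)(F)F)([CH2:3][C:4](Cl)=[CH2:1])=[O:9]`, C3-S5 has to form and C1-O9 has to break. The step drawn here, read from left to right, is a [2,3] rearrangement of an allyl sulfinate to an allyl sulfone.

The drawing shows what surrounds these two bonds. O9 links S5 to the methylene carbon C1, and C1 is joined to C4, which bears the chlorine and is double-bonded to the terminal methylene carbon C3. S5 also carries the trifluoromethyl group and a second oxygen. In the product, S5 is bonded to C3, and O9 is bonded to S5 alone. C3-C4 drops to a single bond, C4-C1 rises to a double bond, and O9-S5 rises to a double bond.

That is a lot of change for one drawn arrow. Is there any stopping point between the two ends? Along the path the bonds change in one stage.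

How long are the two reacting bonds at the saddle point? There the reacting atoms form a ring of five atoms. The optimised structure, with a single imaginary frequency of 313i cm-1, has 2.52 Å for C3-S5 and 2.09 Å for C1-O9 at the transition state. The path sets out from C1-O9 at 1.43 Å at the reactant end of the path and arrives at C3-S5 at 1.83 Å at the product end of the path.

The next question needs a measure of how far each bond has changed. Charges are IAO charges and bond orders are Wiberg bond orders in the IAO basis, at B3LYP-D3(BJ)/def2-SVP.

Which of the two bonds has come further? C3-S5 has covered 29% of the way to its product bond order at the transition state, while C1-O9 has covered 64% of the way to its product bond order. As for the sequence, along the path C1-O9 changes before C3-S5.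

Where between reactant and product does this place the saddle point? On average the two forming and breaking bonds stand at 47% of their change in bond order at the transition state, and the saddle point is central.

Which bond carries the motion across it? Of the stretching of the two forming and breaking bonds in the imaginary mode, C1-O9 makes up 82%.

What does the oxygen carry as it parts from C1? The calculation sets -0.56 e on O9 at the reactant end of the path beside -0.74 e on O9 at the transition state. At the sulfur, the pair is 1.20 e on S5 at the reactant end of the path and 1.40 e on S5 at the transition state.

That leaves the energy. Energies are given in electronic energy at ωB97M-V/def2-TZVP//B3LYP-D3(BJ)/def2-SVP in the gas phase and a barrier is counted from the minimum at the reactant end of the path, unless something else is named.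

How high is the climb to this saddle point? The calculation finds a barrier that comes to 36.7 kcal/mol above the minimum at the reactant end of the path, in electronic energy at ωB97M-V/def2-TZVP//B3LYP-D3(BJ)/def2-SVP in the gas phase.

And where does the step end? The path closes with a -7.2 kcal/mol reaction energy between the minima at the two ends of the path, in electronic energy at ωB97M-V/def2-TZVP//B3LYP-D3(BJ)/def2-SVP in the gas phase.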